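As drawn, the reaction reads `C1CC(c2[c:5]c(n(n2)-c2ncccc2)OC[CH:3]=[CH2:6])CCC1>>c1cnc(-n2nc(C3CCCCC3)[c:5]3[C@@H:3](COc23)[CH2:6])cc1`. In the reactant, C5 is a ring carbon of the pyrazole that carries the unpaired electron and bears no hydrogen. One ring neighbour of C5 holds the cyclohexyl group; the other holds the oxygen of the allyl ether, and the ring nitrogen next to that carbon bears the pyridyl group. From the oxygen, a methylene group links to C3, which is doubly bonded to the terminal methylene carbon C6. The tether thus joins the radical carbon to the alkene. The drawing shows a closure of a five-membered ring by an aryl radical on an allyl group. The new bond is C3-C5: it forms as the ring closes. C6-C3 drops to a single bond, and the drawn product places the unpaired electron on C6, outside the new ring.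

Two questions concern the transition state. How far apart are C3 and C5 there, and how much has C6-C3 stretched? The calculation returns C3-C5 at 2.29 Å at the saddle, alongside C6-C3 measuring 1.35 Å in the transition structure. For comparison, the double bond of the allyl group appears as C6-C3 measuring 1.32 Å at the reactant end. In the product structure, the two bonds appear as C3-C5 measuring 1.51 Å at the path's end and C6-C3 measuring 1.48 Å at the end of the path.

How high is the barrier, and where does the step finish in energy? For the energies, gas-phase electronic energy is meant, measured from the reactant-side minimum. The neural network potential OrbMol v2 supplied energies and structures. The ring closure has a barrier that comes to 2.7 kcal/mol. The step carries a reaction energy that comes to -33.1 kcal/mol between the path's two minima. The path started from a single initial conformer. The potential approximates ωB97M-V in def2-TZVPD.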